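Notes to self on `CO[C@@H:7]([CH:8]=[CH2:9])[O:2][C:5]#[N:1]>>CO/[CH:7]=[CH:8]\[CH2:9][N:1]=[C:5]=[O:2]`. Start with what sits where in `CO[C@@H:7]([CH:8]=[CH2:9])[O:2][C:5]#[N:1]`. C7 is a saturated carbon carrying two oxygens: the methoxy oxygen and O2 of the cyanate group. C7 also carries the vinyl group C8-C9. O2 is tied to C5, and C5 is triply bonded to the terminal nitrogen N1. Counting N1, C5, O2, C7, C8, C9 gives a ring of six reacting atoms at the transition state. N1-C9 forms and O2-C7 breaks. C7-C8 and O2-C5 rise to double bonds, N1-C5 drops from a triple to a double bond, and C8-C9 drops to a single bond. The outcome is `CO/C=C\CN=C=O`, with the methoxy group now on an alkene carbon.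

The forecaster reasoned that a cyanate should be a poorer arrangement than the isocyanate, and that this alone would release a lot of energy. It reasoned that the methoxy group on the new double bond would add some stabilisation in the product, but it thought that part of this gain would be offset by giving up the two-oxygen arrangement at the saturated carbon. For the barrier, the forecaster pictured positive character building on C7 as its bond to O2 stretches. It thought a lone pair of the methoxy oxygen would stabilise that carbon, so it expected a climb below that of all-carbon shifts of this kind.

One definition to have ready for later, the treatment of low modes after Grimme: each vibration's entropy is placed between the harmonic-oscillator value and the free-rotor value, closer to the rotor the softer the vibration, while zero-point energy and enthalpy stay harmonic.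

Convention before any energy: what follows is electronic energy at ωB97M-V/def2-TZVP on geometries from B3LYP-D3(BJ)/def2-SVP in the gas phase wherever nothing else is named, with each barrier counted from the reactant at its lowest located minimum. For the saddle point the calculation finds a 13.8 kcal/mol barrier in electronic energy above the reactant at its lowest located minimum at ωB97M-V/def2-TZVP//B3LYP-D3(BJ)/def2-SVP in the gas phase. The blind forecast of 20.0 kcal/mol for the barrier in electronic energy above the reactant at its lowest located minimum at ωB97M-V/def2-TZVP//B3LYP-D3(BJ)/def2-SVP in the gas phase was 6.2 kcal/mol too high. On the energy balance of the two sides, the blind forecast of -27.0 kcal/mol for the reaction energy in electronic energy between the separate, relaxed molecules of the two sides at ωB97M-V/def2-TZVP//B3LYP-D3(BJ)/def2-SVP in the gas phase was 4.0 kcal/mol too low.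

Now the same saddle point in other kinds of energy. Adding vibrations at their ground level, going from electronic energy to electronic energy with zero-point energy at B3LYP-D3(BJ)/def2-SVP in the gas phase moves the barrier, counted from the reactant at its lowest located minimum, by 0.7 kcal/mol, which counts as about the same. One step on, going from electronic energy to enthalpy at B3LYP-D3(BJ)/def2-SVP in the gas phase lowers the barrier, counted from the reactant at its lowest located minimum, by 1.1 kcal/mol. With the harmonic entropy term included, the result is a 14.0 kcal/mol barrier in free energy (harmonic, 1 atm) above the reactant at its lowest located minimum at ωB97M-V/def2-TZVP//B3LYP-D3(BJ)/def2-SVP in the gas phase. With the soft vibrations handled as defined above, the step has a 13.5 kcal/mol barrier in free energy (low modes after Grimme, 1 atm) above the reactant at its lowest located minimum at ωB97M-V/def2-TZVP//B3LYP-D3(BJ)/def2-SVP in the gas phase. Changing the standard state on the harmonic number leaves a 14.0 kcal/mol barrier in free energy (harmonic, 1 M) above the reactant at its lowest located minimum at ωB97M-V/def2-TZVP//B3LYP-D3(BJ)/def2-SVP in the gas phase.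

Last item, the starting point of the count. Here the step shows a 13.8 kcal/mol barrier in electronic energy above the minimum at the reactant end of the path at ωB97M-V/def2-TZVP//B3LYP-D3(BJ)/def2-SVP in the gas phase.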